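`CC[N+:5](=[CH2:2])[O-:1].C[CH:9]=[CH2:8]`

A: How much does the barrier of this step differ from one level of theory to another?

B: Begin with the ring of five reacting atoms at the saddle point: O1, N5, C2, C9 and C8. The step as drawn is `CC[N+:5](=[CH2:2])[O-:1].C[CH:9]=[CH2:8]>>CC[N:5]1[CH2:2][C@@H:9](C)[CH2:8][O:1]1`. As drawn, from left to right, this step is a 1,3-dipolar cycloaddition of a nitrone to an alkene. On the left, N5 carries the ethyl group and a positive formal charge, O1 carries a negative formal charge, and C2 is the methylene end, doubly bonded to N5. In the alkene, C9 bears the methyl group and is doubly bonded to C8. Two bonds form, C2-C9 and O1-C8. C2-N5 drops to a single bond, and C9-C8 drops to a single bond. The product holds a five-membered ring with O1 bonded to N5 and to C8. The saddle point on this path is exo.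

The saddle point and the minima on both sides were optimised at one level, B3LYP-D3(BJ)/def2-SVP, and every other level here is a single point on those structures. Two things stay open: how high is the barrier at each level, and what does the reaction energy come to?

The level is B3LYP-D3(BJ)/def2-SVP in the gas phase, the energies are given in electronic energy and a barrier is counted from the separated molecules, unless something else is named. On that footing the step has a barrier of 9.3 kcal/mol above the separated molecules, in electronic energy at B3LYP-D3(BJ)/def2-SVP in the gas phase. Between the two sides lies a reaction energy that comes to -29.6 kcal/mol between the separate, relaxed molecules of the two sides, in electronic energy at B3LYP-D3(BJ)/def2-SVP in the gas phase.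

What comes out when the functional stays and the basis set changes? Take B3LYP-D3(BJ)/6-31G(d). This step then has a barrier of 8.9 kcal/mol above the separated molecules, in electronic energy at B3LYP-D3(BJ)/6-31G(d)//B3LYP-D3(BJ)/def2-SVP in the gas phase. The two sides are separated by a reaction energy that comes to -31.7 kcal/mol between the separate, relaxed molecules of the two sides, in electronic energy at B3LYP-D3(BJ)/6-31G(d)//B3LYP-D3(BJ)/def2-SVP in the gas phase. From B3LYP-D3(BJ)/def2-SVP to B3LYP-D3(BJ)/6-31G(d)//B3LYP-D3(BJ)/def2-SVP the barrier, counted from the separated molecules, moves by 0.4 kcal/mol: the two values count as about the same; both barriers are in electronic energy in the gas phase.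

Now comes a new functional and a new basis set at once, with PBE0-D3(BJ)/def2-TZVP. What barrier comes out? The calculation arrives at a barrier of 11.7 kcal/mol above the separated molecules, in electronic energy at PBE0-D3(BJ)/def2-TZVP//B3LYP-D3(BJ)/def2-SVP in the gas phase. Beside it stands a reaction energy that comes to -32.6 kcal/mol between the separate, relaxed molecules of the two sides, in electronic energy at PBE0-D3(BJ)/def2-TZVP//B3LYP-D3(BJ)/def2-SVP in the gas phase. From B3LYP-D3(BJ)/def2-SVP to PBE0-D3(BJ)/def2-TZVP//B3LYP-D3(BJ)/def2-SVP the barrier, counted from the separated molecules, rises by 2.4 kcal/mol; both barriers are in electronic energy in the gas phase.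

Two levels remain, and they share one functional: ωB97X-D/def2-SVP and ωB97X-D/def2-TZVP. What comes out at each? The first of them brings a barrier of 11.7 kcal/mol above the separated molecules, in electronic energy at ωB97X-D/def2-SVP//B3LYP-D3(BJ)/def2-SVP in the gas phase. Next to it stands a reaction energy that comes to -36.1 kcal/mol between the separate, relaxed molecules of the two sides, in electronic energy at ωB97X-D/def2-SVP//B3LYP-D3(BJ)/def2-SVP in the gas phase. From B3LYP-D3(BJ)/def2-SVP to ωB97X-D/def2-SVP//B3LYP-D3(BJ)/def2-SVP the barrier, counted from the separated molecules, rises by 2.4 kcal/mol; both barriers are in electronic energy in the gas phase. The second brings a barrier of 15.9 kcal/mol above the separated molecules, in electronic energy at ωB97X-D/def2-TZVP//B3LYP-D3(BJ)/def2-SVP in the gas phase. Its partner is a reaction energy that comes to -30.7 kcal/mol between the separate, relaxed molecules of the two sides, in electronic energy at ωB97X-D/def2-TZVP//B3LYP-D3(BJ)/def2-SVP in the gas phase. From B3LYP-D3(BJ)/def2-SVP to ωB97X-D/def2-TZVP//B3LYP-D3(BJ)/def2-SVP the barrier, counted from the separated molecules, rises by 6.6 kcal/mol; both barriers are in electronic energy in the gas phase.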